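The first sight is one molecule on the left of the arrow and two on the right: `O=[CH:9][C:2]1([CH3:8])CC1>>C1C[C:2]1=[CH2:8].O=[CH2:9]`. The forecaster thought of this at once as the expulsion of the aldehyde group as formaldehyde, with the methyl group turned into an exocyclic methylene. The drawing can be read plainly. C2 belongs to a three-membered ring and carries two groups outside that ring, the methyl carbon C8 and the aldehyde carbon C9. H8 stands on C8. In this step the C9-H8 bond forms, the C8-H8 bond and the C2-C9 bond break, and C8-C2 rises to a double bond.

The forecaster reasoned that H8 would travel between two carbons attached to the same C2, which would confine the cycle to the four atoms H8, C8, C2 and C9. The forecaster judged four-centre hydrogen transfers of this kind to be strongly disfavoured. The orbitals should align poorly, and the hydrogen would have to pass close to the breaking carbon-carbon bond. The forecaster concluded that the barrier would be very high. The forecaster assumed as well that the step would be substantially endothermic. Such a climb should push the transition state toward the product side, and the forecaster inferred that it would be late. The hydrogen should by then be well advanced toward C9, with the forming C9-H8 bond somewhat shorter than the breaking C8-H8 bond.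

The calculation can now be set against these points in turn. Energies come ahead of geometry, and they rest on one convention: barriers are counted from the minimum at the reactant end of the path; unless something else is named they are given in electronic energy, in the gas phase, at M06-2X/def2-TZVP//B3LYP-D3(BJ)/def2-SVP. For the climb out of `CC1(C=O)CC1` the calculation gives a barrier of 92.3 kcal/mol in electronic energy above the minimum at the reactant end of the path at M06-2X/def2-TZVP//B3LYP-D3(BJ)/def2-SVP in the gas phase. The blind forecast of 78.0 kcal/mol for the barrier in electronic energy above the minimum at the reactant end of the path at M06-2X/def2-TZVP//B3LYP-D3(BJ)/def2-SVP in the gas phase came out 14.3 kcal/mol too low. The step as a whole carries a reaction energy of 43.0 kcal/mol in electronic energy between the minima at the two ends of the path at M06-2X/def2-TZVP//B3LYP-D3(BJ)/def2-SVP in the gas phase.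

Geometry is the next question, and the hydrogen in transit is the natural place to begin. The bond it leaves starts with a C8-H8 distance of 1.10 Å at the reactant end of the path and comes to a C8-H8 distance of 1.72 Å at the transition state. The forecast of 1.48 Å for C8-H8 came out 0.24 Å too short. On the receiving side the optimised structure has a C9-H8 distance of 1.24 Å. The forecast of 1.38 Å for C9-H8 came out 0.14 Å too long. The path then closes with a C9-H8 distance of 1.12 Å at the product end of the path. The carbon-carbon bond joining the ring to the aldehyde carbon is the remaining distance, with a C2-C9 distance of 1.49 Å at the reactant end of the path and then a C2-C9 distance of 1.73 Å at the transition state.

Bond orders and charges give a second view of the same structures. The charges are IAO charges and the bond orders are of Wiberg's kind, in the IAO basis, at B3LYP-D3(BJ)/def2-SVP. For the two bonds at the hydrogen the computed values are a bond order of 0.20 for C8-H8 at the transition state and a bond order of 0.65 for C9-H8. In the carbon frame the corresponding figures are a bond order of 0.62 for C2-C9 and a bond order of 1.21 for C8-C2. Charges are best read atom by atom. The methyl carbon comes in as C8 with a charge of -0.38 e at the reactant end of the path and then C8 with a charge of -0.17 e at the transition state. The aldehyde carbon comes in as C9 with a charge of 0.26 e at the reactant end of the path and then C9 with a charge of 0.13 e at the transition state. The migrating atom completes the set with H8 with a charge of 0.13 e at the reactant end of the path and then H8 with a charge of 0.08 e at the transition state.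

How far each bond has come is the remaining question. For the bonds at the hydrogen, C8-H8 stands at 79% of its change in bond order, and C9-H8 stands at 71% of its change in bond order. On the carbon side, C2-C9 stands at 39% of its change in bond order. Along the path C8-H8 changes before C2-C9, and along the path C9-H8 changes before C2-C9. The path has a single stage, with a synchronicity of 0.81 at the transition state. Across the step, the three forming and breaking bonds have made 63% of their change in bond order on average at the transition state. On the position along the path, the blind forecast that the transition state would be late holds: the saddle point is late.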